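In `CC[C:8]1(CC)[N:4]=[N:2][C:9](C#N)(C#N)[S:5]1>>CC[C:8](CC)=[S+:5][C-:9](C#N)C#N.[N:4]#[N:2]`, the ring carbon C8 bears two ethyl groups and the ring carbon C9 bears two cyano groups. Both carbons are bonded to the sulfur S5. C8 is also bonded to N4, C9 is also bonded to N2, and N4 and N2 share a double bond. The reactant is a ring of five atoms.

Which bonds must change? C8-N4 breaks and N2-C9 breaks, so the ring opens at both nitrogens and N4 and N2 leave as a molecule of their own, with a triple bond between them. C8-S5 rises to a double bond. S5 stays bonded to both carbons, C8 keeps its two ethyl groups and C9 keeps its two cyano groups. The drawn product carries a positive charge on S5 and a negative charge on C9. As drawn, from left to right, this step is a loss of dinitrogen from a 2,5-dihydro-1,3,4-thiadiazole to a reactive thiocarbonyl ylide, which goes on to a thiirane in the Barton-Kellogg olefination.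

That leaves three things open. How high is the climb to the saddle point? From where is it counted, and what does the number do when the method for the energy changes? Energies are given in electronic energy at ωB97M-V/def2-TZVP//B3LYP-D3(BJ)/def2-SVP in the gas phase and a barrier is counted from the reactant at its lowest located minimum, unless something else is named. For this step the calculation finds a 16.3 kcal/mol barrier above the reactant at its lowest located minimum, in electronic energy at ωB97M-V/def2-TZVP//B3LYP-D3(BJ)/def2-SVP in the gas phase.

Does the starting point of the count change that number? The path has a minimum of its own at its reactant end, and a barrier can be counted from there too. Counted that way, the step has a 15.4 kcal/mol barrier above the minimum at the reactant end of the path, in electronic energy at ωB97M-V/def2-TZVP//B3LYP-D3(BJ)/def2-SVP in the gas phase.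

Now keep the structures and change the method for the energy alone. What does each choice give for the same saddle point? One set of structures, the saddle point and the minima on both sides as optimised at B3LYP-D3(BJ)/def2-SVP, gives a barrier in electronic energy above the reactant at its lowest located minimum in the gas phase of 11.1 kcal/mol at B3LYP-D3(BJ)/def2-SVP, 10.8 kcal/mol at B3LYP/6-31G(d), 19.1 kcal/mol at ωB97X-D/def2-SVP and 16.3 kcal/mol at ωB97M-V/def2-TZVP.

How does each of these stand against the level on which the geometries were optimised? From B3LYP-D3(BJ)/def2-SVP to B3LYP/6-31G(d)//B3LYP-D3(BJ)/def2-SVP the barrier, counted from the reactant at its lowest located minimum, moves by 0.3 kcal/mol: the two values count as about the same; both barriers are in electronic energy in the gas phase. Next, from B3LYP-D3(BJ)/def2-SVP to ωB97X-D/def2-SVP//B3LYP-D3(BJ)/def2-SVP the barrier, counted from the reactant at its lowest located minimum, rises by 8.0 kcal/mol; both barriers are in electronic energy in the gas phase.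

Where does the step lead? The open product with its charges on S5 and C9 stands beside the small molecule that has left, and no ring remains in the drawn products.

The step has a reaction energy of -15.6 kcal/mol between the minima at the two ends of the path, in electronic energy at B3LYP-D3(BJ)/def2-SVP in the gas phase. The step also has a reaction energy of -17.4 kcal/mol between the minima at the two ends of the path, in electronic energy at ωB97M-V/def2-TZVP//B3LYP-D3(BJ)/def2-SVP in the gas phase.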